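I begin with the ring in which the bonds change, five atoms at the saddle point of `CC(C)(C)[S@@:3](=[O:2])[S:1][CH2:6]c1ccccc1>>CC(C)(C)[S:3][OH:2].c1ccc([CH:6]=[S:1])cc1`: C6, H6, O2, S3 and S1.

I read the left side. S3 carries the tert-butyl group, O2 and S1. S1 is joined to C6, and C6 carries the phenyl ring and H6. Now the right side. Two molecules stand there. The former H6 is bonded to O2, and O2 is bonded to S3. C6 and S1 make up the other molecule, with the phenyl ring on C6.

I count the changes. H6-O2 forms. H6-C6 breaks. S1-S3 breaks. C6-S1 rises to a double bond, and S3-O2 drops to a single bond.

The step drawn here, read from left to right, is a syn elimination of a thiosulfinate over five centres, giving a thiocarbonyl compound and a sulfenic acid.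

Now the energies. The saddle point and the minima on both sides were optimised at B3LYP-D3(BJ)/def2-SVP. Every other level is a single point on those geometries. How high is the barrier at the geometries' own level? What does ωB97X-D/def2-SVP give on them? What does ωB97X-D/def2-TZVP give? Which way does each number stand from the geometries' own, and by how much?

Here the level is B3LYP-D3(BJ)/def2-SVP in the gas phase, energies are told in electronic energy and a barrier is measured from the reactant at its lowest located minimum, save where something else is named. The calculation finds a barrier of 14.8 kcal/mol at B3LYP-D3(BJ)/def2-SVP in the gas phase, in electronic energy, above the reactant at its lowest located minimum. I change the functional on the same basis set, and on those geometries I get a barrier of 18.1 kcal/mol at ωB97X-D/def2-SVP//B3LYP-D3(BJ)/def2-SVP in the gas phase, in electronic energy, above the reactant at its lowest located minimum. Then I change the basis set and keep that functional, and on the same geometries I get a barrier of 25.1 kcal/mol at ωB97X-D/def2-TZVP//B3LYP-D3(BJ)/def2-SVP in the gas phase, in electronic energy, above the reactant at its lowest located minimum.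

Next, the two sides of the step. The separation into `CC(C)(C)SO` and `S=Cc1ccccc1` carries a reaction energy of 13.6 kcal/mol at B3LYP-D3(BJ)/def2-SVP in the gas phase, in electronic energy, between the separate, relaxed molecules of the two sides. In the same order of levels, I write down a reaction energy of 11.2 kcal/mol at ωB97X-D/def2-SVP//B3LYP-D3(BJ)/def2-SVP in the gas phase, in electronic energy, between the separate, relaxed molecules of the two sides. Then comes a reaction energy of 18.4 kcal/mol at ωB97X-D/def2-TZVP//B3LYP-D3(BJ)/def2-SVP in the gas phase, in electronic energy, between the separate, relaxed molecules of the two sides.

Now I set each single point against the geometries' own level, barrier by barrier. Going from B3LYP-D3(BJ)/def2-SVP to ωB97X-D/def2-SVP//B3LYP-D3(BJ)/def2-SVP, in electronic energy in the gas phase, raises the barrier, counted from the reactant at its lowest located minimum, by 3.3 kcal/mol. Then, going from B3LYP-D3(BJ)/def2-SVP to ωB97X-D/def2-TZVP//B3LYP-D3(BJ)/def2-SVP, in electronic energy in the gas phase, raises the barrier, counted from the reactant at its lowest located minimum, by 10.3 kcal/mol.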